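The question is what barrier each of the two orientations has when `[O-][N+]#CBr` adds across the double bond of `C=CC(=O)Oc1ccccc1`, and what sets the two transition states apart.

The answer starts from the drawing. In the labelled form `Br[C:7]#[N+:4][O-:5]`, the bromine sits directly on C7, C7 is joined by a triple bond to N4, and N4 carries O5. O5 bears the formal negative charge and N4 the formal positive one. In `O=C(Oc1ccccc1)[CH:8]=[CH2:6]`, C8 carries the phenyl ester group through its carbonyl carbon, and C6 is a bare methylene end joined to C8 by the double bond. The reacting ends are C7 and O5 on one side, C6 and C8 on the other.

Two pairings are possible. The substituted carbon at carbon path is drawn as `Br[C:7]#[N+:4][O-:5].O=C(Oc1ccccc1)[CH:8]=[CH2:6]>>O=C(Oc1ccccc1)[C@@H:8]1[C:7](Br)=[N:4][O:5][CH2:6]1`: C7-C8 forms and O5-C6 forms, giving `O=C(Oc1ccccc1)[C@H:8]1[CH2:6][O:5][N:4]=[C:7]1Br`, with the ester group on the ring carbon next to C7. The substituted carbon at oxygen path is drawn as `Br[C:7]#[N+:4][O-:5].O=C(Oc1ccccc1)[CH:8]=[CH2:6]>>O=C(Oc1ccccc1)[C@@H:8]1[O:5][N:4]=[C:7](Br)[CH2:6]1`: C7-C6 forms and O5-C8 forms, giving `O=C(Oc1ccccc1)[C@H:8]1[CH2:6][C:7](Br)=[N:4][O:5]1`, with the ester group on the ring carbon next to O5. Each product holds a ring of five atoms: C6, C7, C8, N4 and O5. In both paths two bonds form, C8-C6 drops to a single bond, and C7-N4 goes from triple to double as drawn.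

The forecaster reasoned that the oxygen end of the dipole would be small and that C7 would be flanked by its bromine. Bonding C7 to C6 would keep the bromine away from the carbon with the ester group, whereas the other pairing would force the bromine-bearing carbon against C8 and its aryl ester. The forecaster argued that the ester group would polarize the double bond and give C6 the larger coefficient in the relevant orbital. It reasoned that C7 would have the larger coefficient among the dipole ends and would pair with C6. The forecaster expected that the substituted carbon at oxygen path would have the lower barrier, and it guessed a value for the gap between the two barriers.

Unless the sentence names something else, read every energy as electronic energy at ωB97M-V/def2-TZVP on geometries from B3LYP-D3(BJ)/def2-SVP in the gas phase and every barrier as measured from the separated molecules. On the order of the two barriers, the blind forecast that the substituted carbon at oxygen path would have the lower barrier holds: the barrier in electronic energy above the separated molecules at ωB97M-V/def2-TZVP//B3LYP-D3(BJ)/def2-SVP in the gas phase on the substituted carbon at carbon path, 8.7 kcal/mol, is higher than that on the substituted carbon at oxygen path, 6.5 kcal/mol. The blind forecast of 3.0 kcal/mol for the gap by which the substituted carbon at oxygen path would lie below the other, both barriers taken in electronic energy above the separated molecules at ωB97M-V/def2-TZVP//B3LYP-D3(BJ)/def2-SVP in the gas phase, came out 0.8 kcal/mol too large, which counts as a hit.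

In the calculation, the barrier in electronic energy above the separated molecules at ωB97M-V/def2-TZVP//B3LYP-D3(BJ)/def2-SVP in the gas phase of the substituted carbon at oxygen path lies 2.2 kcal/mol below that of the substituted carbon at carbon path. The substituted carbon at oxygen path is favoured over the substituted carbon at carbon path, of the paths computed.

The transition states come next. Both have the ester carbonyl group s-cis to the reacting double bond, and each holds the reacting atoms in a ring of five atoms. Bond orders are Wiberg bond orders in the IAO basis and charges are IAO charges, at B3LYP-D3(BJ)/def2-SVP. The transition state is early in both paths.

Take the substituted carbon at carbon path for the two forming bonds: C7-C8 stands at 25% of its change in bond order at the transition state of the substituted carbon at carbon path, and O5-C6 stands at 27% of its change in bond order. At the transition state of the substituted carbon at carbon path, O5-C6 and C7-C8 are about equally far along. The rival path has its own pair of forming bonds: C7-C6 stands at 28% of its change in bond order at the transition state of the substituted carbon at oxygen path, and O5-C8 stands at 18% of its change in bond order.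

The two carbons of the C8-C6 bond are the next place to look. On the first path they carry -0.21 e on C8 at the transition state of the substituted carbon at carbon path and -0.21 e on C6. On the second path the same two carbons carry -0.26 e on C6 at the transition state of the substituted carbon at oxygen path and -0.17 e on C8. At the dipole ends, the two paths are about the same in the charge on C7 and the charge on O5, all at the transition state.

The two products remain to be compared: the reaction energy in electronic energy between the separate, relaxed molecules of the two sides at ωB97M-V/def2-TZVP//B3LYP-D3(BJ)/def2-SVP in the gas phase on the substituted carbon at carbon path, -54.6 kcal/mol, and that on the substituted carbon at oxygen path, -55.0 kcal/mol, are about the same. Finally, the barrier in electronic energy above the separated molecules at B3LYP-D3(BJ)/def2-SVP in the gas phase on the substituted carbon at carbon path, 3.3 kcal/mol, and that on the substituted carbon at oxygen path, 2.4 kcal/mol, are about the same.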